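`FC(F)[C:2]#[N+:9][S-:6].FC(F)(F)[N:3]=[CH2:7]`

What does exchanging the difluoromethyl group on C2 for a trifluoromethyl group do to the barrier and to the transition state of this ring closure?

Both reactions keep the same partner, `[CH2:7]=[N:3]C(F)(F)F`, with its double bond N3-C7, its methylene end C7 and its trifluoromethyl group on N3. Both also keep the chain of C2, N9 and S6, in which C2 is triply bonded to N9 and N9 carries S6, as drawn in `FC(F)[C:2]#[N+:9][S-:6]` and `FC(F)(F)[C:2]#[N+:9][S-:6]`. The bonds that change are the same too: C2-N3 forms, S6-C7 forms, N3-C7 drops to a single bond and C2-N9 drops to a double bond. For the difluoromethyl member the whole step is `FC(F)[C:2]#[N+:9][S-:6].FC(F)(F)[N:3]=[CH2:7]>>FC(F)[C:2]1=[N:9][S:6][CH2:7][N:3]1C(F)(F)F`. The atoms C2, N9, S6, C7 and N3 end up in a five-membered ring, as drawn in `FC(F)C1=NSCN1C(F)(F)F` and `FC(F)(F)C1=NSCN1C(F)(F)F`.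

The one difference is the group on C2: the difluoromethyl member has two fluorines and a hydrogen on the carbon attached to C2, the trifluoromethyl member three fluorines. That group sits directly on an atom that gains a bond. S6, at the other end of the chain, lies two bonds away from C2, through N9.

Three questions are open. How high is the barrier in each member? What happens at C2-N3, the forming bond on the atom that carries the group? And what happens at S6-C7, the forming bond at the other end of the chain?

Start with the barrier. Energies are given in electronic energy at ωB97M-V/def2-TZVP//B3LYP-D3(BJ)/def2-SVP in the gas phase, unless something else is named, and a barrier is counted from the separated molecules. From the difluoromethyl member to the trifluoromethyl member the barrier in electronic energy above the separated molecules at ωB97M-V/def2-TZVP//B3LYP-D3(BJ)/def2-SVP in the gas phase goes up by 1.2 kcal/mol, from 0.6 kcal/mol to 1.8 kcal/mol.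

Now the transition states, bond by bond. The bond on the carbon that carries the group is C2-N3. In the optimised structures, C2-N3 at the transition state of the trifluoromethyl member, 2.10 Å, is shorter than that bond at the transition state of the difluoromethyl member, 2.14 Å. At the other end of the chain stands S6-C7. In the same two structures, S6-C7 at the transition state of the trifluoromethyl member, 2.73 Å, is longer than that bond at the transition state of the difluoromethyl member, 2.63 Å.

Distances are one measure of progress, bond orders another. Here by bond order is meant the Wiberg bond order in the IAO basis, at B3LYP-D3(BJ)/def2-SVP. The mean share of their change in bond order that the two forming bonds have made at the transition state of the difluoromethyl member, 27%, and that at the transition state of the trifluoromethyl member, 25%, are about the same. How evenly do the two new bonds change? The synchronicity at the transition state of the trifluoromethyl member, 0.99, is larger than that at the transition state of the difluoromethyl member, 0.90. For one member the calculation also compares the two bonds directly: at the transition state of the trifluoromethyl member, C2-N3 and S6-C7 are about equally far along. As for the place on the path, the transition state is early in both members.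

Where does the step end? The reaction energy in electronic energy between the separate, relaxed molecules of the two sides at ωB97M-V/def2-TZVP//B3LYP-D3(BJ)/def2-SVP in the gas phase for the difluoromethyl member, -52.7 kcal/mol, and that for the trifluoromethyl member, -52.8 kcal/mol, are about the same. The method used for the geometries gives its own pair of barriers, and the barrier in electronic energy above the separated molecules at B3LYP-D3(BJ)/def2-SVP in the gas phase for the difluoromethyl member, -3.2 kcal/mol, and that for the trifluoromethyl member, -2.5 kcal/mol, are about the same.

How do the barrier and the S6-C7 distance at the transition state go in this pair?

In this pair the lower barrier in electronic energy above the separated molecules at ωB97M-V/def2-TZVP//B3LYP-D3(BJ)/def2-SVP in the gas phase goes with the shorter S6-C7 distance at the transition state.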